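Let us put the step on the board: `CC[N+:5](=[CH2:3])[O-:1].COC(OC)[C:6]#[C:2]C>>CC[N:5]1[CH2:3][C:6](C(OC)OC)=[C:2](C)[O:1]1`. C3 is a methylene end, doubly bonded to N5. N5 also carries an ethyl group and O1, and the formal charges sit on these two atoms, the positive one on N5 and the negative one on O1. In the alkyne, C2 carries a methyl group, and C6 carries a carbon with two methoxy groups and a hydrogen. Reading across to the right side, C3-C6 forms and O1-C2 forms, and a five-membered ring closes through N5, C3, C6, C2 and O1. C3-N5 drops to a single bond, and the triple bond C6-C2 is a double bond in the product. The step drawn here, read from left to right, is a 1,3-dipolar cycloaddition of a nitrone to an alkyne.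

Between the two sides lies a saddle point, and there the reacting atoms form a ring of five atoms. The saddle point and the minima on both sides are optimised at B3LYP-D3(BJ)/def2-SVP, and each of the other levels we take up is a single point on those geometries. Two questions stand open. How high is the barrier? And how far do the barrier and the reaction energy differ from level to level?

Here the level is B3LYP-D3(BJ)/def2-SVP in the gas phase, energies are told in electronic energy and a barrier is measured from the separated molecules, save where something else is named. The calculation gives a 4.8 kcal/mol barrier at B3LYP-D3(BJ)/def2-SVP in the gas phase, in electronic energy, above the separated molecules. Across the whole step we get a -53.5 kcal/mol reaction energy at B3LYP-D3(BJ)/def2-SVP in the gas phase, in electronic energy, between the separate, relaxed molecules of the two sides.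

We stay with the functional and change the basis set. What does the barrier come to now? This step has a 4.4 kcal/mol barrier at B3LYP-D3(BJ)/6-31G(d)//B3LYP-D3(BJ)/def2-SVP in the gas phase, in electronic energy, above the separated molecules. Beside it stands a -54.9 kcal/mol reaction energy at B3LYP-D3(BJ)/6-31G(d)//B3LYP-D3(BJ)/def2-SVP in the gas phase, in electronic energy, between the separate, relaxed molecules of the two sides. In electronic energy in the gas phase, the change from B3LYP-D3(BJ)/def2-SVP to B3LYP-D3(BJ)/6-31G(d)//B3LYP-D3(BJ)/def2-SVP moves the barrier, counted from the separated molecules, by 0.4 kcal/mol: the two values count as about the same.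

Now we go back to the first basis set and change the functional. Here the computed step has a 3.8 kcal/mol barrier at PBE0-D3(BJ)/def2-SVP//B3LYP-D3(BJ)/def2-SVP in the gas phase, in electronic energy, above the separated molecules. Next to it we write a -60.8 kcal/mol reaction energy at PBE0-D3(BJ)/def2-SVP//B3LYP-D3(BJ)/def2-SVP in the gas phase, in electronic energy, between the separate, relaxed molecules of the two sides.

On that same basis set we take a third functional. The board now gets a 7.4 kcal/mol barrier at ωB97X-D/def2-SVP//B3LYP-D3(BJ)/def2-SVP in the gas phase, in electronic energy, above the separated molecules. Across the step we have a -59.1 kcal/mol reaction energy at ωB97X-D/def2-SVP//B3LYP-D3(BJ)/def2-SVP in the gas phase, in electronic energy, between the separate, relaxed molecules of the two sides. In electronic energy in the gas phase, the change from B3LYP-D3(BJ)/def2-SVP to ωB97X-D/def2-SVP//B3LYP-D3(BJ)/def2-SVP raises the barrier, counted from the separated molecules, by 2.6 kcal/mol.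

That functional stays while the basis set changes. What do we write down this time? The calculation yields a 10.8 kcal/mol barrier at ωB97X-D/6-311+G(d,p)//B3LYP-D3(BJ)/def2-SVP in the gas phase, in electronic energy, above the separated molecules. With it goes a -52.1 kcal/mol reaction energy at ωB97X-D/6-311+G(d,p)//B3LYP-D3(BJ)/def2-SVP in the gas phase, in electronic energy, between the separate, relaxed molecules of the two sides. In electronic energy in the gas phase, the change from B3LYP-D3(BJ)/def2-SVP to ωB97X-D/6-311+G(d,p)//B3LYP-D3(BJ)/def2-SVP raises the barrier, counted from the separated molecules, by 6.0 kcal/mol.

One level remains, and it differs from the geometry's own in both functional and basis set. For the saddle point we now note a 10.4 kcal/mol barrier at ωB97M-V/def2-TZVP//B3LYP-D3(BJ)/def2-SVP in the gas phase, in electronic energy, above the separated molecules. Under it goes a -53.4 kcal/mol reaction energy at ωB97M-V/def2-TZVP//B3LYP-D3(BJ)/def2-SVP in the gas phase, in electronic energy, between the separate, relaxed molecules of the two sides. In electronic energy in the gas phase, the change from B3LYP-D3(BJ)/def2-SVP to ωB97M-V/def2-TZVP//B3LYP-D3(BJ)/def2-SVP raises the barrier, counted from the separated molecules, by 5.6 kcal/mol.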